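How far has one hydrogen travelled at the saddle point of `CO[C:6]([N-:8][N+:2]#[C:10]C)=[C:1](C)[CH3:3]>>CO/[C:6](=[N:8]/[N:2]=[CH:10]/C)[C:1](C)=[CH2:3]`, and what does the passage cost? The step drawn here, read from left to right, is a [1,6] shift of hydrogen from a methyl group, cis to the dipole on the far carbon of the vinyl group, to the nitrile carbon of an N-vinyl nitrile imine, giving an azine. This shift is one of two rival steps of this nitrile imine, and this calculation does not show it to beat the other, ring closure to a 4H-pyrazole; with an alkoxy group on its inner carbon the product has an azine's skeleton, but strictly it is a hydrazonate ester.

The labels give the layout. C6 carries the methoxy group and N8, and it is double-bonded to C1. C1 carries two methyl groups, and one of them, C3, holds H3. N8 bears the formal negative charge and N2 the formal positive charge, and N2 is triple-bonded to C10, which carries a methyl group. The chain between donor and receiving carbon runs through C1, C6, N8 and N2, and H3 has to pass from one end of that chain to the other. One bond forms, H3-C10, and one breaks, H3-C3. Around them the drawing rearranges the chain: C3-C1 rises to a double bond, C6-N8 rises to a double bond, C1-C6 drops to a single bond, and N2-C10 goes from triple to double. N2-N8 is drawn single on both sides. Which of the two bonds to H3 has come further at the saddle point, and does H3 cross as a proton, a hydride or something with almost no charge of its own?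

The two ends of the path have H3-C3 at 1.11 Å at the reactant end of the path and H3-C10 at 1.11 Å at the product end of the path. Between them, the optimised structure has H3-C10 at 1.44 Å and H3-C3 at 1.29 Å at the transition state. The bond orders are of Wiberg's kind, in the IAO basis and the charges are IAO charges, at B3LYP-D3(BJ)/def2-SVP. In these terms, H3-C10 has made 40% of its change in bond order at the transition state, and H3-C3 has made 41% of its change in bond order. H3-C3 and H3-C10 are about equally far along at the transition state, and this is a central transition state. The carbon framework at this point holds C3-C1 with a bond order of 1.26 at the transition state, C6-N8 with a bond order of 1.30 and C1-C6 with a bond order of 1.39. The nitrogen end of the chain has N2-C10 with a bond order of 2.01 and N2-N8 with a bond order of 1.30. The migrating atom itself carries 0.12 e on H3 at the reactant end of the path and 0.11 e on H3 at the transition state. Its old carbon partner carries -0.38 e on C3 at the reactant end of the path and -0.34 e on C3 at the transition state. The path runs in one stage.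

How high is the pass? Here the level is ωB97M-V/def2-TZVP//B3LYP-D3(BJ)/def2-SVP in the gas phase, energies are told in electronic energy and a barrier is measured from the minimum at the reactant end of the path, save where something else is named. In the calculation, on the geometries optimised at B3LYP-D3(BJ)/def2-SVP, the saddle point's and those of the minima on both sides, the barrier in electronic energy above the minimum at the reactant end of the path in the gas phase comes to 17.4 kcal/mol at B3LYP-D3(BJ)/def2-SVP, 17.8 kcal/mol at B3LYP/6-31G(d), 19.6 kcal/mol at ωB97X-D/6-311+G(d,p), 20.4 kcal/mol at ωB97X-D/def2-TZVP and 20.9 kcal/mol at ωB97M-V/def2-TZVP. And the surrounding medium? Going from the gas phase to the SMD (solvation model based on density) continuum model of acetonitrile at B3LYP-D3(BJ)/def2-SVP, in electronic energy, moves the barrier, counted from the reactant at its lowest located minimum, by 0.1 kcal/mol: the two values count as about the same. Where does the step end? The path closes with a reaction energy of -36.7 kcal/mol at ωB97M-V/def2-TZVP//B3LYP-D3(BJ)/def2-SVP in the gas phase, in electronic energy, between the minima at the two ends of the path.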